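Start with the drawing, `C[C:1]([CH:6]=O)([CH:8]=[C:9]=[NH:4])[NH2:2]>>[H]/[N:4]=[C:9]([CH:6]=O)\[CH:8]=[C:1](\C)[NH2:2]`: C1 carries a methyl group, the amino group N2 and the formyl carbon C6, and its fourth bond runs to C8. A carbon-carbon bond forms, a carbon-carbon bond breaks, a carbon-carbon single bond becomes a double bond and a carbon-carbon double bond becomes a single bond: this step and the other members of its class, steps that start from one molecule, taken from two public data sets and computed anew, share this pattern of bonds. The sorting looks at the changing bonds and at which of them share an atom, at nothing beyond in the molecule; the members hold up to 10 non-hydrogen atoms. What, then, is the reactant? It is one open-chain molecule with no ring as drawn, and C1 is a quaternary carbon. From C1 the chain runs through C8, which bears one hydrogen, to C9, which bears no hydrogen and holds two double bonds, one to C8 and one to N4. N4 bears one hydrogen. The formyl carbon C6 bears one hydrogen and a double bond to oxygen. Which bonds change? C1-C6 breaks and C9-C6 forms. C1-C8 rises to a double bond, and C9-C8 drops to a single bond. Which atoms make up the ring at the saddle point? C1, C8, C9 and C6 form a ring of four atoms there, with N2 and N4 outside it. And what is new in the product? C1 now has three neighbours, the methyl group, the amino group and C8, the last on a double bond, while C9 now bears the formyl group. The two barriers are taken from the minimum at the reactant end of the path; one level serves throughout, B3LYP-D3(BJ)/def2-SVP in the gas phase, for geometries and harmonic frequencies too; in this class one molecule passes through the saddle point. No vibration is ever at rest; what all of them keep at absolute zero is the zero-point energy, and its change enters the barrier. This step's barrier goes from 58.0 kcal/mol in electronic energy to 56.2 kcal/mol with zero-point energy: by -1.8 kcal/mol. Four in five of 812 counted steps of the class show a correction from -3.5 kcal/mol to -1.4 kcal/mol, median -2.6 kcal/mol; this step's correction lies inside that range. On a further step of the class take 2.6 kcal/mol off the electronic barrier and keep a margin of 1.2 kcal/mol: that held in at least four of five counted steps. On this step the rule predicts 55.4 kcal/mol, the calculation finds 56.2 kcal/mol, 0.8 kcal/mol away, inside the margin.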